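`C/[C:4](c1c(F)c(F)c(F)c(F)c1F)=[S+:8]\[O-:2].C[C:9]#[C:7]Br>>C[C@@:4]1(c2c(F)c(F)c(F)c(F)c2F)[S:8][O:2][C:9](C)=[C:7]1Br`

`C/[C:4](c1ccc(Br)cc1)=[S+:8]\[O-:2].C[C:9]#[C:7]Br>>C[C@@:4]1(c2ccc(Br)cc2)[S:8][O:2][C:9](C)=[C:7]1Br`

Read from left to right, both reactions drawn here are of one class: each is a 1,3-dipolar cycloaddition of a sulfine (a thiocarbonyl oxide) to an alkyne.

One swap separates the two drawings: the aryl group on C4. The pentafluorophenyl member has a benzene ring with fluorine on all five free ring carbons. The 4-bromophenyl member has a benzene ring with one bromine, opposite the point of attachment.

Now the rest, which is common to both members. The sulfine is a three-atom unit: C4 is double-bonded to S8, and S8 is bonded to O2, with a formal plus charge on S8 and a formal minus charge on O2. C4 also holds a methyl group. The partner is propyne with bromine on its end carbon: C9 holds the methyl group, C7 holds the bromine, and C7-C9 is the triple bond.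

Bonds as drawn: C4-C7 forms and O2-C9 forms, so the two ends of the sulfine unit add across the alkyne. C4-S8 drops to a single bond, and C7-C9 is a double bond in the product.

Note for later: the swapped group sits directly on C4, a reacting atom that gains a bond.

Each product has a five-membered ring running C4, S8, O2, C9, C7, with no formal charges. C4 is now a saturated carbon with four different neighbours (methyl, aryl, S8, C7), drawn as one configuration. C9 keeps its methyl group and C7 its bromine.

Gaps of 1.0 kcal/mol or less are left uncalled; either member's barrier starts from the separated molecules; all barriers here are electronic energies from one level, B3LYP-D3(BJ)/def2-SVP; each structure is the one optimised in the gas phase, with the solvent model added by a single-point calculation.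

In the gas phase the calculation gives 11.8 kcal/mol for the pentafluorophenyl member and 10.5 kcal/mol for the 4-bromophenyl member: the two lie 1.3 kcal/mol apart, and the 4-bromophenyl member has the lower barrier.

The pentafluorophenyl member's barrier stands at 13.5 kcal/mol and the 4-bromophenyl member's at 12.3 kcal/mol in a conductor-like polarizable continuum model of toluene; the gap is 1.2 kcal/mol, and the lower barrier is the 4-bromophenyl member's.

Going from the gas phase to the conductor-like model of toluene, the barrier of the pentafluorophenyl member moves by +1.7 kcal/mol, that of the 4-bromophenyl member by +1.8 kcal/mol; the gap between the two, counted as the 4-bromophenyl member's barrier less the pentafluorophenyl member's, changes from -1.3 kcal/mol to -1.2 kcal/mol, by 0.1 kcal/mol.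

With 562 pairs of 457 reactions of this class counted, by size, the median move is 1.6 kcal/mol for a barrier and 0.2 kcal/mol for a gap, and eight gaps of ten move by 0.5 kcal/mol or less; counted over the 276 pairs whose gap is called in the gas phase: the same order in the conductor-like model of toluene in 243, the other order in none, too close to call in 33; this pair is among those counted.

When a further pair of the class is taken up, what the gap is in the gas phase serves as the estimate in the conductor-like model of toluene, and eight of ten stay within 0.5 kcal/mol of that; a barrier by itself moves by 1.6 kcal/mol in the median, at least twice as far as a gap (0.2 kcal/mol); none of these numbers says how accurate the continuum model is.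

With 0.1 kcal/mol, the move of this pair's gap lies within the allowance of 0.5 kcal/mol; and the order stands: the lower barrier is the 4-bromophenyl member's in the gas phase and in the conductor-like model of toluene.

How often such an estimate holds was counted on some computed cases of the class; for further cases it may hold less often.

A basis as small as def2-SVP describes oxidised sulfur poorly. With the geometries unchanged, a better level, ωB97M-V/def2-TZVP, gives gas-phase barriers of 21.8 kcal/mol for the pentafluorophenyl member and 19.9 kcal/mol for the 4-bromophenyl member.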